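The ring of atoms in which the bonds change takes shape from two molecules, drawn here with their labels: `C[C:1](C)=[S+:9][O-:5].C[C:3]#[C:7]c1ccc(F)cc1>>C[C:1]1(C)[S:9][O:5][C:3](C)=[C:7]1c1ccc(F)cc1`. The step drawn here, read from left to right, is a 1,3-dipolar cycloaddition of a sulfine (a thiocarbonyl oxide) to an alkyne. The reacting atoms are five: C1, S9 and O5 from the sulfine, C3 and C7 from the alkyne. The sulfine is drawn with a carbon-sulfur double bond, C1-S9, a positive formal charge on S9 and a negative formal charge on O5. C1 carries two methyl groups. The alkyne has its triple bond, C7-C3, between two substituted carbons: C3 carries a methyl group and C7 a para-fluorophenyl group. The right side is one neutral molecule, a five-membered ring of three carbons, one sulfur and one oxygen, and it contains all five reacting atoms. Two bonds are new there. C1-C7 forms between the dimethyl carbon of the sulfine and the aryl-bearing end of the alkyne. O5-C3 forms between the sulfine oxygen and the methyl-bearing end of the alkyne. No bond disappears outright in the drawing. C1-S9 drops to a single bond. C7-C3, a triple bond on the left, is a double bond in the ring on the right. S9 and O5 carry no formal charge in the product. Both reaction energies are taken between the separate, relaxed molecules of the two sides, the reactant side's energy being taken off the product side's; in this class two molecules become one; energies, geometries and harmonic frequencies alike come from B3LYP-D3(BJ)/def2-SVP, gas phase; free energies are for ideal gases at 298.15 K, each species at 1 atm. The electronic reaction energy of this step, -55.7 kcal/mol, becomes -37.4 kcal/mol in free energy: the correction amounts to +18.3 kcal/mol. Two molecules end as one, so free motion has turned into vibration: the entropy term alone comes to +15.5 kcal/mol; beside the entropy term stands +2.8 kcal/mol of zero-point energy and thermal enthalpy. Whatever the class, over 22,021 computed steps in which two molecules become one, the largest with 28 non-hydrogen atoms, the middle one of the corrections is +18.1 kcal/mol; four in five stay between +16.1 kcal/mol and +19.7 kcal/mol; for a similar step of a class not counted here: add 18.1 kcal/mol to its electronic reaction energy; margin 2.0 kcal/mol. That margin comes from the classes counted, most of them cycloadditions, and does not hold for every class: many steps that join two molecules add only about 15 kcal/mol. Within the class, over 679 counted steps, the correction has its median at +17.8 kcal/mol; +16.3 kcal/mol to +19.2 kcal/mol holds four of five; this step's own correction lies inside that range. The finer rule puts the reaction energy in free energy of a further step of the class at its electronic reaction energy plus 17.8 kcal/mol, margin 1.5 kcal/mol (how far that range reaches from its median); the margins told here describe the correction's spread, not the reaction energy's accuracy. For this step the count of molecules alone leads to -37.6 kcal/mol, the calculation to -37.4 kcal/mol: a gap of 0.2 kcal/mol, inside the count's margin of 2.0 kcal/mol. By the class's median, -55.7 kcal/mol plus 17.8 kcal/mol, the estimate for this step is -37.9 kcal/mol: a gap of 0.5 kcal/mol to the computed -37.4 kcal/mol, inside the class's margin of 1.5 kcal/mol; of the two the rule by the count of molecules lands nearer. The def2-SVP basis is too small for the bonds of oxidised sulfur. With the geometries unchanged, a better level, ωB97M-V/def2-TZVP, gives this step an electronic reaction energy of -46.9 kcal/mol.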